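`CC[C@@H:2]([C:7](C)=[O:8])[Si:5](C)(C)C`

The forecaster pictured the trimethylsilyl group swinging from carbon to oxygen across the short bridge of C2, C7 and O8. What can be read off the drawings alone? The reactant `CC[C@@H:2]([C:7](C)=[O:8])[Si:5](C)(C)C` carries silicon on C2, next to the carbonyl carbon C7. The product `CC/[CH:2]=[C:7](/C)[O:8][Si:5](C)(C)C` carries the same silicon on O8. So Si5-O8 forms and Si5-C2 breaks. C2-C7 rises to a double bond, and C7-O8 drops to a single bond. All bonds to hydrogen stay as they are drawn.

The forecaster reasoned that silicon could be bound to carbon and to oxygen at once, with its three methyl groups as the other substituents. It reasoned that silicon tolerates such expanded coordination, so that the oxygen could attack while the old bond to carbon was still partly there. The forecaster thought the cost would lie in the tight cyclic arrangement and in negative charge gathering on the enolate-like fragment. Such a shift was expected to be thermally accessible but not facile, and the guessed barrier was set accordingly. The forecaster expected both bonds to silicon to be stretched beyond their normal lengths at the saddle point. It reasoned that silicon would be about equally advanced in its two bonds, and it concluded that the transition state would be central.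

What has to be known before anything else? Whether there really is one saddle point between the two minima. In the calculation the path has a single stage, and the saddle point has a single imaginary frequency of 409i cm-1.

Where does silicon stand there? Take the new bond to oxygen. The optimised structure has Si5-O8 at 1.99 Å at the transition state, against Si5-O8 at 1.69 Å at the product end of the path. On this distance, the blind forecast of 1.95 Å for Si5-O8 at the transition state is 0.04 Å shorter than the calculated value and counts as a hit.

And the old bond to carbon? It starts with Si5-C2 at 1.93 Å at the reactant end of the path, and the saddle point shows Si5-C2 at 2.31 Å at the transition state. The forecast of 2.30 Å for Si5-C2 is 0.01 Å shorter than the calculated value and counts as a hit.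

Lengths alone do not tell how much bonding is left, and a second yardstick is needed. For that yardstick, charges are IAO charges and bond orders are Wiberg bond orders in the IAO basis, at B3LYP-D3(BJ)/def2-SVP. The computed saddle point carries an Si5-O8 bond order of 0.38 at the transition state and an Si5-C2 bond order of 0.35. The bridge between them has a C2-C7 bond order of 1.34 and a C7-O8 bond order of 1.35. How far along is each bond to silicon on its own scale? Si5-O8 has covered 49% of the way to its product bond order, and Si5-C2 has covered 57% of the way to its product bond order. As a mean, the two forming and breaking bonds have made 53% of their change in bond order on average. Now the place of the saddle point on the path: the blind forecast that the transition state would be central holds: this is a central transition state.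

Which of the two stretches carries the motion over the top? Of the stretching of the two forming and breaking bonds in the imaginary mode, Si5-C2 makes up 65%, while of the stretching of the two forming and breaking bonds in the imaginary mode, Si5-O8 makes up 35%.

What does the crossing cost, and what is the energy at the other end? A convention comes before any energy: what follows is electronic energy at ωB97M-V/def2-TZVP on geometries from B3LYP-D3(BJ)/def2-SVP in the gas phase wherever nothing else is named, with each barrier counted from the minimum at the reactant end of the path. Between the two minima the calculation gives a reaction energy of -10.5 kcal/mol in electronic energy between the minima at the two ends of the path at ωB97M-V/def2-TZVP//B3LYP-D3(BJ)/def2-SVP in the gas phase. The climb to the saddle point is a barrier in electronic energy above the minimum at the reactant end of the path at ωB97M-V/def2-TZVP//B3LYP-D3(BJ)/def2-SVP in the gas phase that comes to 34.1 kcal/mol. For that height, the blind forecast of 34.0 kcal/mol for the barrier in electronic energy above the minimum at the reactant end of the path at ωB97M-V/def2-TZVP//B3LYP-D3(BJ)/def2-SVP in the gas phase lies 0.1 kcal/mol under the calculated value and counts as a hit.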